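Which groups sit on the reacting atoms? The drawing of the reaction holds the answer: `[H]/N=[CH:1]/[NH:6][C:2](C)=[O:7]>>[H]/N=[CH:1]/[O:7]/[C:2](C)=[N:6]/[H]`. The steps of one class all share one pattern of changing bonds between the same elements; in this step a carbon-oxygen bond forms, a carbon-nitrogen bond breaks, a carbon-nitrogen single bond becomes a double bond and a carbon-oxygen double bond becomes a single bond; the members are steps that start from one molecule, taken from two public data sets and computed anew. For the class it counts which bonds change and which of them share an atom, nothing else in the molecule; no member has more than 10 non-hydrogen atoms.

What does the reactant hold around these atoms? It is one open chain. C1 carries one hydrogen, a double bond to an unlabelled nitrogen that bears a hydrogen of its own, and a single bond to N6. N6 carries one hydrogen and links C1 to C2. C2 carries a methyl group and a double bond to O7, and O7 has no further substituent. As drawn, O7 stands three bonds from C1, along the path through C2 and N6.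

Which bonds change between the labelled atoms? O7-C1 forms as a new bond, and N6-C1 breaks. C2-N6 rises to a double bond, and C2-O7 drops to a single bond. At the saddle point, C1, N6, C2 and O7 form a ring of four atoms.

What is new in the product? O7 is now a single-bonded oxygen that bridges C1 and C2. N6 is now a chain end, double-bonded to C2 and bearing one hydrogen.

One level throughout, B3LYP-D3(BJ)/def2-SVP, geometries and harmonic frequencies included; 298.15 K, an ideal gas at 1 atm; in this class one molecule passes through the saddle point; each barrier is taken from the minimum at the reactant end of the path. A Gibbs free energy of activation adds to the electronic barrier the changes in zero-point energy, thermal enthalpy and, times minus the temperature, entropy. In electronic energy the barrier is 61.1 kcal/mol, in free energy 59.2 kcal/mol: this step's correction comes to -1.9 kcal/mol. Over 111 counted steps of the class: a median correction of -2.3 kcal/mol, -3.1 kcal/mol to -1.1 kcal/mol for four in five; this step's correction lies inside that range. For a further step of the class: its electronic barrier less 2.3 kcal/mol, margin 1.2 kcal/mol: enough in at least four of five counted steps. What the median correction gives here, 58.8 kcal/mol, misses the computed 59.2 kcal/mol by 0.4 kcal/mol: inside the margin.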